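Which bonds change in `C[SiH:7](C)[CH2:8]/[CH:3]=[CH:1]/c1cccc(F)c1>>C[SiH:7](C)[C@H:1](c1cccc(F)c1)[CH:3]=[CH2:8]`, and how high is the barrier of this step? The bond to be made is Si7-C1 and the bond to be broken is Si7-C8, while C8-C3 rises to a double bond and C3-C1 drops to a single bond. As drawn, from left to right, this step is a 1,3-silyl shift of an allylsilane. In the reactant the carbons C8, C3 and C1 form an open chain. C8 is a methylene carbon bonded to Si7 and to C3. C3 and C1 share the double bond, drawn trans, with C8 on one end and the aryl group on the other. C3 bears one hydrogen. C1 bears one hydrogen and the aryl group, a phenyl ring with a fluorine atom meta to the ring carbon attached to C1. Si7 bears two methyl groups and one hydrogen, and its fourth bond goes to C8. As drawn, the two methyl groups, the hydrogen on silicon and the aryl ring stay out of the bond changes, and every hydrogen stays on its atom. Reactant and product are isomers, and neither holds a ring beyond the aryl ring. What is new in the product is the bond from Si7 to C1 and the double bond between C3 and C8. C1 now bears Si7, C3, the aryl group and one hydrogen, four different substituents, and is a stereocentre with one configuration drawn. C8 is now a terminal methylene end with two hydrogens and no bond to silicon. The geometries come from B3LYP-D3(BJ)/def2-SVP; the barriers, electronic energies in the gas phase, count from the reactant at its lowest located minimum. The barrier of this step: 47.9 kcal/mol at B3LYP-D3(BJ)/def2-SVP; 46.8 kcal/mol at B3LYP-D3(BJ)/def2-TZVP; the move, -1.1 kcal/mol. That move has a median of -1.3 kcal/mol in its class (138 steps computed alike) and runs from -1.6 kcal/mol to -0.9 kcal/mol in eight of ten: this step lies inside that span. In eight of ten or more of these steps the class's median, added to the barrier at B3LYP-D3(BJ)/def2-SVP, gave the barrier at B3LYP-D3(BJ)/def2-TZVP to within 0.4 kcal/mol: on a next step of the class computed alike allow for that much. For this step the sum is 46.6 kcal/mol and the barrier at B3LYP-D3(BJ)/def2-TZVP 46.8 kcal/mol: 0.2 kcal/mol apart, within the allowance; taken as it is, the barrier at B3LYP-D3(BJ)/def2-SVP misses that at B3LYP-D3(BJ)/def2-TZVP by 1.1 kcal/mol; this step is itself among the 138 steps counted.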